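In `CC(C)[C:1]#[N+:3][N-:8][C:2](C)=[O:4]>>CC(C)[c:1]1[o:4][c:2](C)[n:8][n:3]1` the bond to be made is C1-O4, and no bond between the labelled atoms is broken outright as drawn: N8-C2, C1-N3 and C2-O4 stay in place and change bond order. The step drawn here, read from left to right, is a ring closure of an N-acyl nitrile imine to a 1,3,4-oxadiazole. The reactant, `CC(C)[C:1]#[N+:3][N-:8][C:2](C)=[O:4]`, is an open chain of five atoms running from C1 to O4. C1 is triply bonded to N3, N3 singly bonded to N8, N8 singly bonded to C2, and C2 doubly bonded to O4. The formal charges stand on the two nitrogens, plus on N3 and minus on N8, and the molecule is neutral overall. The product, `CC(C)[c:1]1[o:4][c:2](C)[n:8][n:3]1`, carries no formal charge. It is a five-membered ring of one oxygen, two nitrogens and two carbons. The drawings settle the connectivity and leave open the position of the saddle point on the path between them.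

Reading the chain from its carbon end, C1 bears an isopropyl group, attached through the carbon that holds the two methyl groups, and C1 has N3 as its sole other neighbour. At the other end, C2 bears a methyl group, and C2, O4 and that methyl group make up an acetyl group on N8. N3, N8 and O4 bear no group beyond the atoms of the chain. Joining O4 to C1 closes the chain on itself. In the product O4 links C1 and C2, while N3 and N8 stay bonded to each other and lie between C1 and C2 on the other side of the ring. C2-O4 drops to a single bond, and N8-C2 gains double-bond character. C1-N3, drawn triple in the reactant, ends as a bond of the ring. The isopropyl group stays on C1 and the methyl group stays on C2. No hydrogen moves and no atom leaves, so reactant and product are isomers.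

A bond's progress is the share made of its change in Wiberg bond order from end to end of the path; the energies, electronic, in the gas phase, at B3LYP-D3(BJ)/def2-SVP, count from the minimum at the reactant end of the path. 5.6 kcal/mol is the barrier, -33.2 kcal/mol the reaction energy. The saddle point has C1-O4 at 2.35 Å (bond order 0.20). At the saddle point the forming bond has come 14% of its way; its class, 97 steps computed alike, has a median of 16%, with eight of ten from 15% to 17%: this step lies at the lower edge of that span, within a point of its end. Of these steps the half with a reaction energy of -31.8 kcal/mol or under has its saddle points at a median of 16%, the other half at 16%: within a point of each other: in this class the two halves do not part; this step is of the more downhill half. Its class beside two others computed alike, in the order of their median reaction energies; each gives that median and the median of how far the bonds have come at the saddle points: a 1,3-dipolar cycloaddition of an azomethine imine to an alkene, 126 steps: -37.4 kcal/mol, 31%; this step's class, 97 steps: -31.8 kcal/mol, 16%; a loss of carbon monoxide from a pyrrole-2,3-dione to an imidoylketene, 182 steps: +37.8 kcal/mol, 74%. A next step of this step's class has one point to allow for around the class's median: eight of ten or more of its steps keep within that. On the same geometries the more reliable ωB97M-V/def2-TZVP gives this step a reaction energy of -40.9 kcal/mol. At ωB97M-V/def2-TZVP the median reaction energy for this step's class would be about -41 kcal/mol in place of -31.8 kcal/mol. At ωB97M-V/def2-TZVP the median reaction energy for the loss of carbon monoxide from a pyrrole-2,3-dione to an imidoylketene would be about +29 kcal/mol in place of +37.8 kcal/mol.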